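Let me read the drawing. The acetyl member is `CC(=O)/[CH:7]=[N+:3](\C)[CH2-:8].C/[CH:4]=[CH:5]/C>>CC(=O)[C@@H:7]1[N:3](C)[CH2:8][C@@H:5](C)[C@@H:4]1C`. The ethyl member starts from `[CH2-:8]/[N+:3](C)=[CH:7]/CC` and the same butene. N3 sits between C7 and C8 and carries a methyl group. It also holds the formal positive charge. C8 is a bare methylene end with the formal negative charge. C7 carries the varied group. C4 and C5 each carry a methyl group. Two bonds must form: C7-C4 and C8-C5. The product is a ring of five atoms. The ring holds N3, C7, C4, C5 and C8. An ethyl group replaces the acetyl group on C7, and nothing else differs. The change sits right on an atom that gains a bond.

What would that do? The forecaster reasoned that an acetyl group would spread the ylide's negative charge onto the carbonyl oxygen. It reasoned that this would stabilise the reactant and reduce its nucleophilicity. The forecaster thought an ethyl group would be a weak donor and would make the addition more facile. The forecaster expected the ethyl member to have the lower barrier, and it guessed a size for the gap.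

Unless something else is named, barriers are counted from the separated molecules and given in electronic energy, in the gas phase, at ωB97M-V/def2-TZVP//B3LYP-D3(BJ)/def2-SVP. For the ordering of the two barriers, the blind forecast that the ethyl member would have the lower barrier holds: the barrier in electronic energy above the separated molecules at ωB97M-V/def2-TZVP//B3LYP-D3(BJ)/def2-SVP in the gas phase for the acetyl member, 6.7 kcal/mol, is higher than that for the ethyl member, -0.3 kcal/mol. In the calculation, the barrier in electronic energy above the separated molecules at ωB97M-V/def2-TZVP//B3LYP-D3(BJ)/def2-SVP in the gas phase of the ethyl member lies 7.0 kcal/mol below that of the acetyl member. The blind forecast of 3.0 kcal/mol for the gap by which the ethyl member would lie below the other, both barriers taken in electronic energy above the separated molecules at ωB97M-V/def2-TZVP//B3LYP-D3(BJ)/def2-SVP in the gas phase, came out 4.0 kcal/mol too small.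

Now I look inside the two transition states. The charges are IAO charges and the bond orders are of Wiberg's kind, in the IAO basis, at B3LYP-D3(BJ)/def2-SVP. I start with the bond to C7, where the change sits. The two members are about the same in the C7-C4 distance and the charge on C5, all at the transition state. Next comes the bond at the methylene end. C8-C5 at the transition state of the ethyl member, 2.51 Å, is longer than that bond at the transition state of the acetyl member, 2.21 Å.

Then I set the two forming bonds of each member side by side. C7-C4 at the transition state of the acetyl member, 2.49 Å, is longer than C8-C5, 2.21 Å. Turning to the ethyl member, C7-C4 at the transition state of the ethyl member, 2.51 Å, and C8-C5, 2.51 Å, are about the same. In terms of progress, at the transition state of the ethyl member, C8-C5 and C7-C4 are about equally far along. On position along the path, the transition state is early in both members.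

Where does each step end? The reaction energy in electronic energy between the separate, relaxed molecules of the two sides at ωB97M-V/def2-TZVP//B3LYP-D3(BJ)/def2-SVP in the gas phase for the ethyl member, -75.0 kcal/mol, is lower than that for the acetyl member, -59.6 kcal/mol.

Now the charges on the reacting carbons, one atom at a time. On the carbon with the varied group, the charge on C7 at the transition state of the ethyl member, -0.14 e, is more positive than that at the transition state of the acetyl member, -0.17 e. At its new bonding partner, the charge on C4 at the transition state of the ethyl member, -0.16 e, is more negative than that at the transition state of the acetyl member, -0.13 e. That leaves the methylene end. The charge on C8 at the transition state of the acetyl member, -0.20 e, is more positive than that at the transition state of the ethyl member, -0.32 e.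

Does the charge on C8 at the transition state go along with the barrier here?

In this pair the lower barrier in electronic energy above the separated molecules at ωB97M-V/def2-TZVP//B3LYP-D3(BJ)/def2-SVP in the gas phase goes with the more negative charge on C8 at the transition state.

Last, I turn to the computed barriers at the level of the geometry. The barrier in electronic energy above the separated molecules at B3LYP-D3(BJ)/def2-SVP in the gas phase for the ethyl member, -2.9 kcal/mol, is lower than that for the acetyl member, 2.7 kcal/mol.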